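`c1coc([C:9]2=[CH:5][CH2:1][S:3][CH:6]=[CH:2]2)n1`

The oxazole ring sits on C9, and the methylene C1 stands between S3 and C5 in a six-membered ring: `c1coc([C:9]2=[CH:5][CH2:1][S:3][CH:6]=[CH:2]2)n1>>c1coc(/[C:9](=[CH:2]/[CH:6]=[S:3])[CH:5]=[CH2:1])n1`. On the board we go round the ring atoms in order: S3, C1, C5, C9, C2, C6, and back to S3. C9 carries the oxazole ring through the oxazole carbon that lies between its oxygen and its nitrogen. C5 is double-bonded to C9, C6 is double-bonded to C2, and C9-C2 is the single bond between those two double bonds. S3 has C1 on one side and C6 on the other, and C1 is the one saturated carbon of the ring.

As drawn, from left to right, this step is a six-electron ring opening of a 2H-thiopyran, in which the bond from sulfur to the saturated ring carbon breaks, to an open-chain thiocarbonyl compound with a cis middle double bond.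

One bond breaks as drawn, S3-C1. We read the remaining changes off the open chain: C1-C5 rises to a double bond, C9-C2 rises to a double bond and S3-C6 rises to a double bond, while C5-C9 and C2-C6 drop to a single bond. The oxazole ring stays on C9.

What should we look for before any number comes in? The forecaster reasoned that a carbon-sulfur bond should be comparatively easy to break. The forecaster thought that the thiocarbonyl group would be a weak double bond, and it expected the opening to cost energy. The forecaster judged the barrier by setting the easy cleavage against that unfavourable product. A step that costs energy should have a late transition state, with S3-C1 already long. The forecaster pictured the stretching of S3-C1 and the shift of electrons as one concerted motion, and it expected a path in one stage with a single transition state.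

Now we walk along the path. Unless the sentence names something else, read every energy as electronic energy at B3LYP-D3(BJ)/def2-SVP in the gas phase and every barrier as measured from the minimum at the reactant end of the path. By bond order is meant the Wiberg bond order in the IAO basis, by charge the IAO charge. We put our finger on S3-C1: the point at 5% of the stretch of the path in which the bonds change has an electronic energy at B3LYP-D3(BJ)/def2-SVP in the gas phase of 6.6 kcal/mol above the minimum at the reactant end of the path, with 2.01 Å for S3-C1 (bond order 0.92).

Where does the transition state lie? The transition state comes at 69% of the stretch of the path in which the bonds change. The saddle point carries a barrier that comes to 32.4 kcal/mol above the minimum at the reactant end of the path, in electronic energy at ωB97M-V/def2-TZVP//B3LYP-D3(BJ)/def2-SVP in the gas phase. The climb also comes out as a barrier that comes to 23.9 kcal/mol above the minimum at the reactant end of the path, in electronic energy at B3LYP-D3(BJ)/def2-SVP in the gas phase. The blind forecast of 31.0 kcal/mol for the barrier in electronic energy above the minimum at the reactant end of the path at B3LYP-D3(BJ)/def2-SVP in the gas phase proved 7.1 kcal/mol too high. As to the position of the saddle point, the blind forecast that the transition state would be late holds: early or late is judged here by the bond order: the breaking bond has come 77% of its way at the transition state (early under 40%, late over 60%), which makes it late; the place on the way, in per cent of the stretch, is a second measure.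

And the shape of the path? The blind forecast that the path would run in one stage holds: the path has a single stage.

We return to S3-C1 beyond the saddle point: the point at 75% of the stretch of the path in which the bonds change has an electronic energy at B3LYP-D3(BJ)/def2-SVP in the gas phase of 23.8 kcal/mol above the minimum at the reactant end of the path, with 2.69 Å for S3-C1 (bond order 0.24). The path goes on beyond the point at 75% of that stretch: the energy there is still 2.1 kcal/mol above the minimum at the product end of the path. The calculation gives a 21.7 kcal/mol reaction energy between the minima at the two ends of the path, in electronic energy at B3LYP-D3(BJ)/def2-SVP in the gas phase.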